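In `C[C:2](=[O:7])/[CH:5]=[CH:4]/Cl`, a chlorine sits on C4, and C4 is doubly bonded to C5. Next to C5 stands the carbonyl carbon C2, which carries a methyl group and the oxygen O7. In `C[C:6](C)=[CH:9]c1ccco1`, C6 carries two methyl groups, C9 carries a furan ring, and a double bond joins C6 to C9. The step as drawn runs `C[C:2](=[O:7])/[CH:5]=[CH:4]/Cl.C[C:6](C)=[CH:9]c1ccco1>>C[C:2]1=[CH:5][C@@H:4](Cl)[C@@H:9](c2ccco2)[C:6](C)(C)[O:7]1`.

Two bonds form, C4-C9 and O7-C6. The product as drawn has a six-membered ring that holds one oxygen. C2-O7 drops to a single bond, C4-C5 drops to a single bond, C9-C6 drops to a single bond, and C5-C2 rises to a double bond.

As drawn, from left to right, this step is a hetero-Diels-Alder reaction of a heterodiene with an alkene.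

The forecaster reasoned that the furan ring would make C9 the nucleophilic carbon reaching for C4, which is probably mistaken, since a furan ring on C9 tends to make the far carbon, C6, the nucleophilic one. On its premise, the forecaster expected any positive character to be parked on C6 with its two methyl groups. The forecaster concluded that the two new bonds should grow out of step. C4-C9 was expected to form first, and O7 should close onto C6 only afterwards. The forecaster pictured a path in two stages. It judged that the transition state would sit midway along the path. The forecaster reasoned that the two partners should pair well. It expected the closure of the bond to C6 to be demanding.

Each of these claims now goes to the calculation. Here the level is B3LYP-D3(BJ)/def2-SVP in the gas phase, energies are told in electronic energy and a barrier is measured from the complex of the two partners, save where something else is named. Bond orders are Wiberg bond orders in the IAO basis.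

How far apart do C4 and C9 stand, and O7 and C6? At 1% of the stretch of the path in which the bonds change, the electronic energy at B3LYP-D3(BJ)/def2-SVP in the gas phase is 11.7 kcal/mol above the complex of the two partners, with C4-C9 at 2.62 Å (bond order 0.05), O7-C6 at 2.47 Å (0.04).

Where does the transition state lie? The transition state is reached at 50% of the stretch of the path in which the bonds change. On the place of that point, the blind forecast that the transition state would be central holds: early or late is judged here by the bond orders: on average the two forming bonds have come 42% of their way at the transition state (early under 40%, late over 60%), which makes it central; the place on the way, in per cent of the stretch, is a second measure.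

How high is that saddle point? The calculation gives a 29.4 kcal/mol barrier in electronic energy above the complex of the two partners at ωB97M-V/def2-TZVP//B3LYP-D3(BJ)/def2-SVP in the gas phase. The path's own profile has a 25.7 kcal/mol barrier in electronic energy above the complex of the two partners at B3LYP-D3(BJ)/def2-SVP in the gas phase. The blind forecast of 18.0 kcal/mol for the barrier in electronic energy above the complex of the two partners at B3LYP-D3(BJ)/def2-SVP in the gas phase lies 7.7 kcal/mol under the calculated value.

Does one of C4-C9 and O7-C6 run ahead of the other? C4-C9 is half changed at 53% of the stretch of the path in which the bonds change, and O7-C6 is half changed at 57% of that stretch. The blind forecast that C4-C9 would change before O7-C6 along the path has the numbers leaning for it: they put C4-C9 ahead, though not by enough on every measure for a firm call.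

And how many stages does the path have? The forecast that the path would run in two stages does not hold: the path runs in one stage.

How long are C4-C9 and O7-C6 on the far side of the saddle point? At 74% of the stretch of the path in which the bonds change, the electronic energy at B3LYP-D3(BJ)/def2-SVP in the gas phase is 15.2 kcal/mol above the complex of the two partners, with C4-C9 at 1.81 Å (bond order 0.78), O7-C6 at 1.81 Å (0.64). At 74% of that stretch the path is not yet at its end: the energy there lies 31.6 kcal/mol above the minimum at the product end of the path. The step has a reaction energy of -16.4 kcal/mol in electronic energy between the minima at the two ends of the path at B3LYP-D3(BJ)/def2-SVP in the gas phase.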